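`CC(=O)C[CH2:8][c:4]1[n:6][o:9][c:5](=O)[o:1]1`

A: Both reactants carry the same ring, and C8 is the methylene on its C4. The varied group sits on the carbon next to C8: an acetyl group in `CC(=O)C[CH2:8][c:4]1[n:6][o:9][c:5](=O)[o:1]1`, a (trimethylsilyl)methyl group in `C[Si](C)(C)CCCc1noc(=O)o1`.

B: Does that group stand on a reacting atom?

A: It stands on none of them. C8-N6 forms, while C8-C4, N6-O9 and C5-O1 break, leaving an isocyanate and carbon dioxide.

B: What would one expect from the structures?

A: The forecaster pictured C8 bridging C4 and N6 with a partial positive charge. It reasoned that the silicon group would push electron density into the chain, and that the acetyl carbonyl would pull density out of C8. The forecaster expected the (trimethylsilyl)methyl member to have the lower barrier, and it expected distance from C8 to temper the gap.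

B: The energies, then.

A: For these, barriers are counted from the reactant at its lowest located minimum; unless something else is named they are given in electronic energy, in the gas phase, at ωB97M-V/def2-TZVP//B3LYP-D3(BJ)/def2-SVP. Between the two members, the barrier in electronic energy above the reactant at its lowest located minimum at ωB97M-V/def2-TZVP//B3LYP-D3(BJ)/def2-SVP in the gas phase of the (trimethylsilyl)methyl member lies 1.3 kcal/mol below that of the acetyl member. The blind forecast that the (trimethylsilyl)methyl member would have the lower barrier holds: the barrier in electronic energy above the reactant at its lowest located minimum at ωB97M-V/def2-TZVP//B3LYP-D3(BJ)/def2-SVP in the gas phase for the (trimethylsilyl)methyl member, 41.7 kcal/mol, is lower than that for the acetyl member, 43.0 kcal/mol. As for the size of the gap, the blind forecast of 2.0 kcal/mol for the gap by which the (trimethylsilyl)methyl member would lie below the other, both barriers taken in electronic energy above the reactant at its lowest located minimum at ωB97M-V/def2-TZVP//B3LYP-D3(BJ)/def2-SVP in the gas phase, came out 0.7 kcal/mol too large, which counts as a hit.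

B: Now the transition states. The group stands next to C8. What do the bonds at C8 look like, and the others?

A: Where bonds are compared, the bond orders are of Wiberg's kind, in the IAO basis, at B3LYP-D3(BJ)/def2-SVP. The optimised structures have C8-N6 at 2.20 Å and C8-C4 at 1.56 Å and N6-O9 at 1.93 Å and C5-O1 at 2.21 Å at the transition state of the acetyl member, against C8-N6 at 2.21 Å and C8-C4 at 1.57 Å and N6-O9 at 1.94 Å and C5-O1 at 2.17 Å at the transition state of the (trimethylsilyl)methyl member. The two members are about the same in the C8-N6 distance, the C8-C4 distance, the N6-O9 distance, the mean share of their change in bond order that the four forming and breaking bonds have made and the synchronicity, all at the transition state.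

B: And C5-O1?

A: C5-O1 at the transition state of the acetyl member, 2.21 Å, is longer than that bond at the transition state of the (trimethylsilyl)methyl member, 2.17 Å.

B: Which bonds are further along inside each member?

A: At the transition state of the acetyl member, C5-O1 is further along than C8-N6, and at the transition state of the (trimethylsilyl)methyl member, C5-O1 is further along than C8-N6. At the transition state of the acetyl member, C8-C4 is less advanced than N6-O9, and N6-O9 is further along than C8-C4 at the transition state of the (trimethylsilyl)methyl member.

B: Where on the path do these saddle points stand?

A: The transition state is central in both members.

B: And where does the step end?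

A: The reaction energy in electronic energy between the separate, relaxed molecules of the two sides at ωB97M-V/def2-TZVP//B3LYP-D3(BJ)/def2-SVP in the gas phase for the acetyl member, -35.4 kcal/mol, and that for the (trimethylsilyl)methyl member, -36.4 kcal/mol, are about the same.

B: What do the barriers look like at the geometry's own level?

A: The barrier in electronic energy above the reactant at its lowest located minimum at B3LYP-D3(BJ)/def2-SVP in the gas phase for the acetyl member, 39.7 kcal/mol, and that for the (trimethylsilyl)methyl member, 38.8 kcal/mol, are about the same.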